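Before anything moves, read the groups off the step as drawn: `COC(=O)C[C:2]1=[C:3](C(=O)OC)[C@H:6]2O[C@@H:5]1[CH:1]=[CH:8]2>>COC(=O)C[C:2]#[C:3]C(=O)OC.o1[cH:6][cH:8][cH:1][cH:5]1`. What sits on C3? A methyl ester group, bonded directly to that ring carbon. And on C2, the other end of the ring double bond? A methylene group, which in turn carries a second methyl ester group. Each end of the C2-C3 double bond bears an ester group, then: directly at C3, through the methylene at C2. Now the neighbours. C6 is bonded to C3 and C5 is bonded to C2, and each of C5 and C6 bears one hydrogen and the ring oxygen. One atom further out, C8 is joined to C6 and C1 to C5, each with one hydrogen, and C1 and C8 share the other carbon-carbon double bond of the reactant. Six carbons form one ring of the reactant, and a single oxygen atom links two of them across that ring. The two products on the right are the alkyne `COC(=O)C#CCC(=O)OC` and the furan `c1ccoc1`.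

As drawn, from left to right, this step is a retro-Diels-Alder loss of an alkyne from a 7-oxanorbornadiene to a furan.

Which bonds break? C6-C3 and C5-C2, the two bonds that tie the carbons of the alkyne to the carbons of the furan. All the other changes are changes of order between atoms already bonded. What becomes of C2-C3? It goes from the double bond of the reactant to the triple bond of the alkyne, with the methyl ester group still on C3 and the methylene and its ester still on C2. And the other four carbons? C6-C8 rises to a double bond, C1-C5 rises to a double bond, and C8-C1 drops to a single bond. The furan that results is a five-membered ring of four carbons and the oxygen. Where do the hydrogens go? Each of C1, C5, C6 and C8 keeps its one hydrogen, and the methylene keeps both of its own. Both ester groups leave with C2 and C3, and the furan carries only hydrogens on its carbons.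

How far a bond has come means the share that it has made of its change in Wiberg bond order between the path's two ends; energies are electronic, at B3LYP-D3(BJ)/def2-SVP, in the gas phase, counted from the minimum at the reactant end of the path. The step has a barrier of 39.1 kcal/mol and a reaction energy of +14.3 kcal/mol. The saddle point has C6-C3 at 2.31 Å (bond order 0.29) and C5-C2 at 2.00 Å (bond order 0.47). On the mean the two breaking bonds have come 60% of their way at the saddle point; the 90 steps of its class computed alike show a median of 60%, eight of ten between 59% and 62%: this step lies at that median. Up to a reaction energy of +11.2 kcal/mol, their median, these steps make up the less uphill half, with saddle points at a median of 60%; the other half at 61%: within a point of each other: in this class the two halves do not part; this step is of the more uphill half. The 87 classes computed alike, cut in three by their median reaction energies: in the most downhill third (-107.9 kcal/mol to -31.5 kcal/mol) the classes' saddle points lie at a median of 27%, in the middle third at 39%, in the third at the uphill end (-9.5 kcal/mol to +39.7 kcal/mol) at 51%; this step's class, at +11.2 kcal/mol, is of the last third; for related steps textbooks know this direction, the more downhill the earlier the saddle point, as the Hammond postulate. A next step of this step's class has 2 points to allow for around the class's median: eight of ten or more of its steps keep within that.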